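In `[CH:1]#[N+:6][NH-:4].CO/[CH:3]=[CH:8]/C>>CO[C@@H:3]1[CH:1]=[N:6][NH:4][C@H:8]1C`, each end of the three-atom chain bears a single hydrogen, and the two alkene carbons bear a methoxy group and a methyl group.

The step drawn here, read from left to right, is a 1,3-dipolar cycloaddition of a nitrile imine to an alkene.

What does the three-atom chain look like as drawn? In `[CH:1]#[N+:6][NH-:4]`, C1 carries one hydrogen and is joined to N6 by a triple bond. N6 bears the formal positive charge and no hydrogen. N4 is joined to N6 by a single bond and bears one hydrogen and the formal negative charge. Those two hydrogens are the only substituents on the chain.

What does the alkene bring? In `C/[CH:8]=[CH:3]/OC`, C3 and C8 are joined by a double bond, drawn trans. C3 bears one hydrogen and the methoxy group, attached through its oxygen. C8 bears one hydrogen and the methyl group.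

Which atoms become bonded? The two ends of the chain, C1 and N4, each bond to one alkene carbon. C1-C3 forms, joining the carbon end of the chain to the carbon with the methoxy group. N4-C8 forms, joining the nitrogen end of the chain to the carbon with the methyl group. Two bonds form in this step, and neither molecule loses an atom.

What becomes of the multiple bonds? C3-C8 drops to a single bond. C1-N6 drops to a double bond.

What is new in the product? In `CO[C@@H:3]1[CH:1]=[N:6][NH:4][C@H:8]1C`, the two new bonds close a five-membered ring of carbon and nitrogen atoms. The formal charges are gone, C1 is now an imine-type carbon, and N4 is an amine-type nitrogen. C3 and C8 are now stereocentres in the ring, still bearing the methoxy group and the methyl group.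

Both barriers count from the separated molecules, at B3LYP-D3(BJ)/def2-SVP in the gas phase, with geometries and harmonic frequencies of that level; in this class two molecules meet at the saddle point. Vibrations keep half a quantum each even at absolute zero: the zero-point energy; its change on the way to the saddle point goes into the barrier. The barrier goes from 9.5 kcal/mol in electronic energy to 10.5 kcal/mol with zero-point energy: by +1.0 kcal/mol. 176 reactions counted for the class: a median correction of +1.4 kcal/mol, four in five between +0.8 kcal/mol and +1.6 kcal/mol. For a further reaction of the class: its electronic barrier plus 1.4 kcal/mol, margin 0.6 kcal/mol: enough in at least four of five counted reactions. For this reaction the sum is 10.9 kcal/mol, the computed barrier 10.5 kcal/mol: a gap of 0.4 kcal/mol, inside the margin.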